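Let us begin with what the forecaster could see: the structures, the bonds that change, the level and the medium. It saw no number of the calculation, no energy, no length, no bond order. We write the step on the board: `C[C@@H:8]1[CH:5]=[C:2](c2ccc([N+](=O)[O-])cc2)[CH2:6][C:1]1=[O:9]>>C/[CH:8]=[CH:5]\[C:2](c1ccc([N+](=O)[O-])cc1)=[CH2:6].[C-:1]#[O+:9]`. As drawn, from left to right, this step is a cheletropic loss of carbon monoxide from a cyclic ketone to a diene.

We read the ring off the left side. It has five atoms: C1, C8, C5, C2 and C6. C1 is the carbonyl carbon and carries O9. C8 bears the methyl group, C2 bears the nitrophenyl group, and C6 is a methylene end. The ring double bond joins C5 and C2. Going to the right side, C8-C1 and C6-C1 break, so C1 leaves with O9 as carbon monoxide. C8-C5 rises to a double bond, C2-C6 rises to a double bond, C1-O9 rises to a triple bond, and C5-C2 drops to a single bond. What stays behind is a chain of four carbons with the methyl group at one end and the nitrophenyl group on an inner carbon.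

Next, the forecast. The forecaster reasoned that two strong carbon-carbon bonds must break against the gain of one pi bond and the stability of carbon monoxide. It judged that the cost of that cleavage should set the height of the barrier. It reasoned that the aryl and methyl groups should stabilise the diene somewhat and lower the barrier a little. The forecaster argued that the methyl group made C8 a secondary carbon, better able than C6 to tolerate partial radical or cationic character. It expected C8-C1 to be the longer of the two bonds at the transition state. Both bonds should be well stretched, with the carbonyl carbon rehybridising toward the geometry of carbon monoxide. The forecaster concluded that the transition state should stand in the middle of the path, with both bonds far along and the carbon monoxide not yet released.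

Now we go to the calculation, and energies come first. Barriers are counted from the reactant at its lowest located minimum; unless something else is named they are given in free energy (low modes after Grimme, 1 atm), in the gas phase, at M06-2X/def2-TZVP//B3LYP-D3(BJ)/def2-SVP. For the overall step the calculation has a 10.4 kcal/mol reaction energy in free energy (low modes after Grimme, 1 atm) between the separate, relaxed molecules of the two sides at M06-2X/def2-TZVP//B3LYP-D3(BJ)/def2-SVP in the gas phase. The climb comes out as a barrier of 55.1 kcal/mol in free energy (low modes after Grimme, 1 atm) above the reactant at its lowest located minimum at M06-2X/def2-TZVP//B3LYP-D3(BJ)/def2-SVP in the gas phase. The blind forecast of 44.0 kcal/mol for the barrier in free energy (low modes after Grimme, 1 atm) above the reactant at its lowest located minimum at M06-2X/def2-TZVP//B3LYP-D3(BJ)/def2-SVP in the gas phase lies 11.1 kcal/mol under the calculated value.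

Back to the two breaking bonds. The starting ring has C8-C1 measuring 1.54 Å at the reactant end of the path and C6-C1 measuring 1.53 Å. The saddle point shows C8-C1 measuring 2.15 Å at the transition state. The forecast of 2.30 Å for C8-C1 is 0.15 Å longer than the calculated value and counts as a hit. The other bond there shows C6-C1 measuring 2.16 Å. The forecast of 2.08 Å for C6-C1 is 0.08 Å shorter than the calculated value and counts as a hit.

That saddle point has a single imaginary frequency of 472i cm-1, and the path runs in one stage. We look at the motion across the top. Of the stretching of the two breaking bonds in the imaginary mode, C8-C1 makes up 51%.

Now the bonding. Bond orders are Wiberg bond orders in the IAO basis and charges are IAO charges, at B3LYP-D3(BJ)/def2-SVP. For the two bonds to C1, the bond order of C8-C1 at the transition state, 0.37, and that of C6-C1, 0.39, are about the same. The three carbon-carbon bonds of the diene frame show a C8-C5 bond order of 1.41 at the transition state, a C2-C6 bond order of 1.38 and a C5-C2 bond order of 1.37. The bond to oxygen shows a C1-O9 bond order of 2.27. The carbonyl carbon carries a charge of 0.39 e on C1 at the reactant end of the path; beside it we write a charge of 0.20 e on C1 at the transition state.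

Along the path C6-C1 and C8-C1 change together. Their motion carries a synchronicity of 1.00 at the transition state. At the transition state, C8-C1 and C6-C1 are about equally far along. How far have they come? C8-C1 stands at 61% of its change in bond order at the transition state, and C6-C1 stands at 60% of its change in bond order. On average the two breaking bonds stand at 61% of their change in bond order. The blind forecast that the transition state would be central does not hold: the transition state is late.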